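How high is the barrier for `C[CH:4]=[CH2:5].CN[CH:2]([NH2:8])[NH:1]C>>[H]/[N:8]=[CH:2]/NC.C[CH:4]([CH3:5])[NH:1]C`, and how far does that number differ from one level of theory to another?

Let us begin with the bonds. C5-H8 and C4-N1 form, while H8-N8 and N1-C2 break. Beyond those four, C2-N8 rises to a double bond and C4-C5 drops to a single bond. Now read the structures. C2 carries three nitrogens, among them N1, which bears a methyl group, and N8, which bears two hydrogens, one of them H8. C4 is the alkene carbon that bears the methyl group, and C5 is the methylene end. N1 passes from C2 to C4, and H8 passes from N8 to C5. That leaves `[H]/N=C/NC` and `CNC(C)C`.

At the saddle point the reacting atoms C4, C5, H8, N8, C2 and N1 form a ring of six atoms. This saddle point and the minima on both sides were optimised at B3LYP-D3(BJ)/def2-SVP in the gas phase, and every other level here is a single point on those geometries.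

Three questions are open now. How high does the saddle point stand above the separated molecules? Does the step release energy overall? And how far do these numbers differ from level to level?

Let us fix the convention: unless something else is named, an energy here is an electronic energy at B3LYP-D3(BJ)/def2-SVP in the gas phase, and a barrier is counted from the separated molecules. For the saddle point, the calculation finds a barrier in electronic energy above the separated molecules at B3LYP-D3(BJ)/def2-SVP in the gas phase that comes to 43.4 kcal/mol. The step as a whole comes with a reaction energy of -14.0 kcal/mol in electronic energy between the separate, relaxed molecules of the two sides at B3LYP-D3(BJ)/def2-SVP in the gas phase.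

Now the other levels, one at a time. Take first the level that shares its basis set with the geometry's own.

The saddle point now comes out with a barrier in electronic energy above the separated molecules at B3LYP/def2-SVP//B3LYP-D3(BJ)/def2-SVP in the gas phase that comes to 52.7 kcal/mol. For the whole step there is a reaction energy of -14.0 kcal/mol in electronic energy between the separate, relaxed molecules of the two sides at B3LYP/def2-SVP//B3LYP-D3(BJ)/def2-SVP in the gas phase. Set against B3LYP-D3(BJ)/def2-SVP, B3LYP/def2-SVP//B3LYP-D3(BJ)/def2-SVP raises the barrier, counted from the separated molecules, by 9.3 kcal/mol, both in electronic energy in the gas phase.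

The two remaining levels share a basis set of their own. Take the first of them now.

On the saddle point we have a barrier in electronic energy above the separated molecules at M06-2X/def2-TZVP//B3LYP-D3(BJ)/def2-SVP in the gas phase that comes to 47.0 kcal/mol. The two sides of the step are separated by a reaction energy of -12.7 kcal/mol in electronic energy between the separate, relaxed molecules of the two sides at M06-2X/def2-TZVP//B3LYP-D3(BJ)/def2-SVP in the gas phase. Set against B3LYP-D3(BJ)/def2-SVP, M06-2X/def2-TZVP//B3LYP-D3(BJ)/def2-SVP raises the barrier, counted from the separated molecules, by 3.6 kcal/mol, both in electronic energy in the gas phase.

Last comes the other of the two.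

Here the saddle point has a barrier in electronic energy above the separated molecules at ωB97M-V/def2-TZVP//B3LYP-D3(BJ)/def2-SVP in the gas phase that comes to 47.5 kcal/mol. The step as a whole carries a reaction energy of -12.7 kcal/mol in electronic energy between the separate, relaxed molecules of the two sides at ωB97M-V/def2-TZVP//B3LYP-D3(BJ)/def2-SVP in the gas phase. Set against B3LYP-D3(BJ)/def2-SVP, ωB97M-V/def2-TZVP//B3LYP-D3(BJ)/def2-SVP raises the barrier, counted from the separated molecules, by 4.1 kcal/mol, both in electronic energy in the gas phase.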